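Let us put the step on the board: `C[C:4]1=[N+:5]([O-:8])CCC1.C/[CH:9]=[CH:2]/C=O>>C[C@@:4]12CCC[N:5]1[O:8][C@H:9](C)[C@H:2]2C=O`. The forecaster reasoned that the barrier would be set by orbital matching against the cost of distortion.

As drawn, from left to right, this step is a 1,3-dipolar cycloaddition of a nitrone to an alkene. Partner A is `C[C:4]1=[N+:5]([O-:8])CCC1`, which bears C4, N5 and O8, and partner B is `C/[CH:9]=[CH:2]/C=O`, which bears C2 and C9.

Now we look at the atoms. C4 carries a methyl group and sits in a five-membered ring with N5, and O8 is attached to N5. C2 carries the formyl group, C9 carries a methyl group, and a double bond joins the two. Two bonds form, C4-C2 and O8-C9. In the product C4 bears its methyl group, its two ring bonds and the new bond to C2.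

From the structures one would expect O8 to be the more nucleophilic end of the dipole and C9 to be the electrophilic site of partner B. The forecaster reasoned that O8-C9 should therefore be the more developed contact at the transition state. It reasoned that C4-C2 should be the less developed one, because that bond joins a carbon on its way to being quaternary to the carbon carrying the aldehyde group. That should leave a long C4-C2 distance and a shorter O8-C9 distance. The forecaster expected the extra substituent on C4 to raise the cost of distortion, and it expected the methyl group on C9 to hinder the approach of the oxygen. The forecaster judged that these costs would fix the height of the barrier. The forecaster concluded that the transition state would be central, since bonding should be well developed on one side only.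

Now we turn to what the calculation makes of these structures. The path runs in one stage.

We begin with the carbon-carbon contact, where the optimised saddle point has C4-C2 measuring 2.27 Å at the transition state. The forecast of 2.32 Å for C4-C2 is 0.05 Å longer than the calculated value and counts as a hit.

Across the ring, on the oxygen side, we write down O8-C9 measuring 1.85 Å. The forecast of 2.02 Å for O8-C9 is 0.17 Å longer than the calculated value.

Next to these two entries go C4-C2 measuring 1.57 Å at the product end of the path and O8-C9 measuring 1.45 Å.

Before we write any energy on the board, we need one convention. Unless something else is named, an energy here is an electronic energy at ωB97M-V/def2-TZVP on geometries from B3LYP-D3(BJ)/def2-SVP in the gas phase and a barrier is counted from the complex of the two partners. This step's numbers are for its exo transition state.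

How high is the pass? One set of structures, the saddle point and the minima on both sides as optimised at B3LYP-D3(BJ)/def2-SVP, gives a barrier in electronic energy above the complex of the two partners in the gas phase of 17.7 kcal/mol at B3LYP-D3(BJ)/def2-SVP, 16.3 kcal/mol at M06-2X/6-31G(d), 19.2 kcal/mol at M06-2X/def2-TZVP, 17.0 kcal/mol at PBE0-D3(BJ)/def2-TZVP and 18.2 kcal/mol at ωB97M-V/def2-TZVP. The blind forecast of 14.0 kcal/mol for the barrier in electronic energy above the complex of the two partners at ωB97M-V/def2-TZVP//B3LYP-D3(BJ)/def2-SVP in the gas phase lies 4.2 kcal/mol under the calculated value.

For the step as a whole, the calculation arrives at a reaction energy of -15.3 kcal/mol in electronic energy between the minima at the two ends of the path at ωB97M-V/def2-TZVP//B3LYP-D3(BJ)/def2-SVP in the gas phase.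

What does reaching the saddle point cost each partner? The electronic distortion energy of partner B at B3LYP-D3(BJ)/def2-SVP in the gas phase, 16.4 kcal/mol, is smaller than that of partner A, 20.0 kcal/mol. Beside it we note an electronic interaction energy of -30.8 kcal/mol between the two distorted partners at the transition state at B3LYP-D3(BJ)/def2-SVP in the gas phase. For the frontier orbitals of the two partners, the gap from the HOMO of partner B to the LUMO of partner A at B3LYP-D3(BJ)/def2-SVP, 6.7 eV, is larger than the gap from the HOMO of partner A to the LUMO of partner B at B3LYP-D3(BJ)/def2-SVP, 3.8 eV.

One question stays on the board, and that is the look of the transition state. By bond order is meant the Wiberg bond order in the IAO basis, by charge the IAO charge, at B3LYP-D3(BJ)/def2-SVP.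

We take the charge first. Partner A has given up 0.14 e of charge at the transition state, and partner B has taken up 0.14 e of charge at the transition state.

The two forming bonds show a C4-C2 bond order of 0.33 at the transition state and an O8-C9 bond order of 0.52. Inside the partners themselves we find a C4-N5 bond order of 1.33 and a C2-C9 bond order of 1.30.

Put as progress, C4-C2 stands at 36% of its change in bond order, and O8-C9 stands at 55% of its change in bond order. On average the two forming bonds stand at 45% of their change in bond order. The blind forecast that the transition state would be central holds: this is a central transition state.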